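`FC(F)(F)[C:9]#[N+:3][O-:8].C[C:2](C)=[N:5]C1CC1`

When you swap the group on C9, what goes along with the barrier? Here is the trifluoromethyl member, `FC(F)(F)[C:9]#[N+:3][O-:8].C[C:2](C)=[N:5]C1CC1>>C[C:2]1(C)[O:8][N:3]=[C:9](C(F)(F)F)[N:5]1C1CC1`, and here is the vinyl member, `C=C[C:9]#[N+:3][O-:8].C[C:2](C)=[N:5]C1CC1>>C=C[C:9]1=[N:3][O:8][C:2](C)(C)[N:5]1C1CC1`.

Let's read the drawings. The partner `C[C:2](C)=[N:5]C1CC1` is the same in both reactions. In each of the other two molecules, C9 is triple-bonded to N3, N3 carries a formal positive charge, and O8 on N3 carries a formal negative charge. Two bonds form, C9-N5 and O8-C2, while C9-N3 drops to a double bond and N5-C2 drops to a single bond. The five atoms C9, N3, O8, C2 and N5 end up in one ring. And where does the varied group sit? It sits directly on C9, an atom that gains a bond. That leaves you with two questions. What happens to the barrier, and what happens at each of the two new bonds?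

Take the barrier now, with one convention in place: unless the sentence names something else, read every energy as electronic energy at ωB97M-V/def2-TZVP on geometries from B3LYP-D3(BJ)/def2-SVP in the gas phase and every barrier as measured from the separated molecules. In the calculation, going from the vinyl member to the trifluoromethyl member lowers the barrier in electronic energy above the separated molecules at ωB97M-V/def2-TZVP//B3LYP-D3(BJ)/def2-SVP in the gas phase by 2.3 kcal/mol, from 9.0 kcal/mol to 6.7 kcal/mol.

Now turn to the transition states, with a second convention: charges are IAO charges and bond orders are Wiberg bond orders in the IAO basis, at B3LYP-D3(BJ)/def2-SVP. Start at C9, the atom that carries the group. How long is C9-N5 in the two structures? The two members are about the same in the C9-N5 distance, the charge on O8 and the charge on C2, all at the transition state.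

What about O8-C2, at the other end of the forming ring? Here the optimised structures give a clear answer: O8-C2 at the transition state of the trifluoromethyl member, 2.94 Å, is longer than that bond at the transition state of the vinyl member, 2.62 Å. Which of the two new bonds has come further in each member? C9-N5 is further along than O8-C2 at the transition state of the trifluoromethyl member, and at the transition state of the vinyl member, C9-N5 is further along than O8-C2. And where on the path do these saddle points stand? The computed answer is that the transition state is early in both members.

Next, look at the charges on the two atoms of the new bond at C9. The charge on C9 at the transition state of the vinyl member, 0.08 e, is more positive than that at the transition state of the trifluoromethyl member, -0.02 e. On its new neighbour, the charge on N5 at the transition state of the trifluoromethyl member, -0.21 e, is more positive than that at the transition state of the vinyl member, -0.24 e.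

Where does the step end? The reaction energy in electronic energy between the separate, relaxed molecules of the two sides at ωB97M-V/def2-TZVP//B3LYP-D3(BJ)/def2-SVP in the gas phase for the trifluoromethyl member, -52.9 kcal/mol, is lower than that for the vinyl member, -45.9 kcal/mol.

Does the O8-C2 distance at the transition state go along with the barrier?

In this pair the lower barrier in electronic energy above the separated molecules at ωB97M-V/def2-TZVP//B3LYP-D3(BJ)/def2-SVP in the gas phase goes with the longer O8-C2 distance at the transition state.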